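Begin with what the forecaster could see, and what it could not. It had the structures, the bonds that change, the level, the medium and the question asked of it. Every number of the calculation was hidden from it, and you start from the same place. Here is the reaction as drawn: `C=[CH:4][C@H:8](O)[C@H:6](O)[N:9](C)C>>O/[CH:8]=[CH:6]\O.C=[CH:4][N:9](C)C`.

Read it with me, atom by atom. On the left, C6 carries a hydroxyl group and the dimethylamino nitrogen N9. C8, next door, carries the second hydroxyl group and is joined to C4, which belongs to a vinyl group. On the right, two molecules stand apart. In one, C6 and C8 keep their hydroxyl groups and share a double bond. In the other, N9 sits directly on C4, and the vinyl group stays whole. What has to happen? N9-C4 forms, C8-C4 breaks, C6-N9 breaks, and C6-C8 rises to a double bond. Count the atoms involved: N9, C6, C8 and C4. The reacting atoms form a ring of four atoms at the transition state.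

Which way did the reasoning go from there? The forecaster pictured a single four-centre exchange, with N9 passing from C6 to C4 while C8-C4 is cut. The forecaster reasoned that this four-membered arrangement would be demanding, with a nitrogen partly bonded to two carbons at once. It thought the hydroxyl groups on C6 and C8 would help by stabilising the developing double bond. It also thought the nitrogen lone pair could delocalise into the vinyl group on C4 as the new bond formed. Even so, the forecaster judged that the geometric constraints would outweigh those two helps.

What about the lengths? The forecaster expected both partial bonds to be long and of like extent at the transition state, since making and breaking should run in step in a four-centre exchange. It expected C8-C4 to be stretched from an ordinary carbon-carbon length. It expected N9-C4 to sit slightly shorter than that, on its way to the bond of the product. And the look of the transition state? The forecaster concluded that a step close to thermoneutral should have a transition state neither early nor late but central.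

Now to the calculation. The step has a saddle point with a single imaginary frequency of 284i cm-1, and the path runs in one stage.

Start with the new bond, N9-C4. The calculation has an N9-C4 distance of 1.37 Å at the product end of the path and an N9-C4 distance of 1.52 Å at the transition state. The forecast of 2.05 Å for N9-C4 came out 0.53 Å too long.

Then comes the carbon-carbon bond that breaks, C8-C4. In the computed path this bond has a C8-C4 distance of 1.50 Å at the reactant end of the path and a C8-C4 distance of 2.14 Å at the transition state. The forecast of 2.10 Å for C8-C4 came out 0.04 Å too short, which counts as a hit.

That leaves C6-N9, the second bond that breaks. It has a C6-N9 distance of 1.44 Å at the reactant end of the path and a C6-N9 distance of 1.64 Å at the transition state. What moves in the imaginary mode? C8-C4 makes up 72% of the stretching of the three forming and breaking bonds in the imaginary mode, C6-N9 makes up 23% of the stretching of the three forming and breaking bonds in the imaginary mode, and N9-C4 makes up 5% of the stretching of the three forming and breaking bonds in the imaginary mode.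

How far has each bond come? To read the answer, note that the charges are IAO charges and the bond orders are of Wiberg's kind, in the IAO basis, at B3LYP-D3(BJ)/def2-SVP. The structure shows an N9-C4 bond order of 0.87 at the transition state, a C8-C4 bond order of 0.40 and a C6-N9 bond order of 0.72. Beside them stands a C6-C8 bond order of 1.05. N9-C4 has covered 72% of the way to its product bond order, and C8-C4 has covered 60% of the way to its product bond order. C6-N9 has covered 29% of the way to its product bond order, and along the path C6-N9 lags behind N9-C4. The three forming and breaking bonds have made 54% of their change in bond order on average at the transition state, and the step has a synchronicity of 0.77 at the transition state. What of the transition state as a whole? The blind forecast that the transition state would be central holds: the transition state is central.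

Turn to the atoms. The calculation assigns a charge of -0.23 e on N9 at the reactant end of the path and a charge of 0.00 e on N9 at the transition state. It also assigns a charge of 0.06 e on C8 at the reactant end of the path and a charge of -0.22 e on C8 at the transition state.

That leaves the energy. How high is the climb? Unless something else is named, an energy here is an electronic energy at M06-2X/def2-TZVP on geometries from B3LYP-D3(BJ)/def2-SVP in the gas phase, and a barrier is counted from the minimum at the reactant end of the path. The step comes with a reaction energy of 9.3 kcal/mol in electronic energy between the minima at the two ends of the path at M06-2X/def2-TZVP//B3LYP-D3(BJ)/def2-SVP in the gas phase. At this level and between these minima, the step is more uphill than the forecaster's guess of close to thermoneutral. In the calculation, with the saddle point and the minima on both sides kept as optimised at B3LYP-D3(BJ)/def2-SVP, the barrier in electronic energy above the minimum at the reactant end of the path in the gas phase comes to 71.1 kcal/mol at B3LYP-D3(BJ)/def2-SVP, 73.6 kcal/mol at ωB97M-V/def2-TZVP and 72.5 kcal/mol at M06-2X/def2-TZVP. The blind forecast of 48.0 kcal/mol for the barrier in electronic energy above the minimum at the reactant end of the path at M06-2X/def2-TZVP//B3LYP-D3(BJ)/def2-SVP in the gas phase came out 24.5 kcal/mol too low.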